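`CO[C:8](=[CH2:2])[O:6][CH2:3][C:4](c1ccccc1)=[CH2:5]`

I start with what sits on the reacting atoms. C8 carries a methoxy group and O6, and it has a double bond to the methylene end C2. O6 is bonded to the methylene C3, and C3 is joined to C4. C4 carries a phenyl group and has a double bond to the methylene end C5. The step as drawn is `CO[C:8](=[CH2:2])[O:6][CH2:3][C:4](c1ccccc1)=[CH2:5]>>CO[C:8]([CH2:2][CH2:5][C:4](c1ccccc1)=[CH2:3])=[O:6]`.

As drawn, from left to right, this step is a Claisen-type [3,3]-sigmatropic rearrangement of an allyl vinyl or allyl aryl ether, sulfide or amine.

I read the changes off the two sides. C2-C5 forms. O6-C3 breaks. C8-O6 rises to a double bond, and so does C3-C4. C2-C8 drops to a single bond, and so does C4-C5. The product has an ester group at C8, with the methoxy group still in place. The phenyl group stays on C4.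

Now the calculation. The saddle point and the minima on both sides were optimised at B3LYP-D3(BJ)/def2-SVP. Every other level is a single point on those structures. At the saddle point the reacting atoms form a ring of six atoms, in a boat. What is still open? How high is the barrier at each level? What reaction energy does each level give? How far does each level stand from the geometry's own?

What follows is electronic energy at B3LYP-D3(BJ)/def2-SVP in the gas phase, with each barrier counted from the reactant at its lowest located minimum, wherever nothing else is named. I begin with the geometry's own level, where the step has a barrier of 20.8 kcal/mol at B3LYP-D3(BJ)/def2-SVP in the gas phase, in electronic energy, above the reactant at its lowest located minimum. Now I take the other levels, one functional after another. The calculation arrives at a barrier of 22.5 kcal/mol at B3LYP/6-31G(d)//B3LYP-D3(BJ)/def2-SVP in the gas phase, in electronic energy, above the reactant at its lowest located minimum. With the second basis set, I note a barrier of 24.3 kcal/mol at B3LYP/def2-SVP//B3LYP-D3(BJ)/def2-SVP in the gas phase, in electronic energy, above the reactant at its lowest located minimum. Next stands a barrier of 19.6 kcal/mol at B3LYP-D3(BJ)/def2-TZVP//B3LYP-D3(BJ)/def2-SVP in the gas phase, in electronic energy, above the reactant at its lowest located minimum. I turn to another functional and find a barrier of 27.3 kcal/mol at M06-2X/def2-TZVP//B3LYP-D3(BJ)/def2-SVP in the gas phase, in electronic energy, above the reactant at its lowest located minimum. My last entry is a barrier of 26.0 kcal/mol at ωB97M-V/def2-TZVP//B3LYP-D3(BJ)/def2-SVP in the gas phase, in electronic energy, above the reactant at its lowest located minimum.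

Now the reaction energies, in the same order. The geometry's own level has a reaction energy of -37.1 kcal/mol at B3LYP-D3(BJ)/def2-SVP in the gas phase, in electronic energy, between the reactant and the product, each at its lowest located minimum. I note a reaction energy of -35.9 kcal/mol at B3LYP/6-31G(d)//B3LYP-D3(BJ)/def2-SVP in the gas phase, in electronic energy, between the reactant and the product, each at its lowest located minimum. Then comes a reaction energy of -34.4 kcal/mol at B3LYP/def2-SVP//B3LYP-D3(BJ)/def2-SVP in the gas phase, in electronic energy, between the reactant and the product, each at its lowest located minimum. Next stands a reaction energy of -37.1 kcal/mol at B3LYP-D3(BJ)/def2-TZVP//B3LYP-D3(BJ)/def2-SVP in the gas phase, in electronic energy, between the reactant and the product, each at its lowest located minimum. The step then shows a reaction energy of -34.8 kcal/mol at M06-2X/def2-TZVP//B3LYP-D3(BJ)/def2-SVP in the gas phase, in electronic energy, between the reactant and the product, each at its lowest located minimum. I close this list with a reaction energy of -37.5 kcal/mol at ωB97M-V/def2-TZVP//B3LYP-D3(BJ)/def2-SVP in the gas phase, in electronic energy, between the reactant and the product, each at its lowest located minimum.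

That leaves the shifts of the barrier, and I keep the order of levels. From B3LYP-D3(BJ)/def2-SVP to B3LYP/6-31G(d)//B3LYP-D3(BJ)/def2-SVP the barrier, counted from the reactant at its lowest located minimum, rises by 1.7 kcal/mol; both barriers are in electronic energy in the gas phase. Then, from B3LYP-D3(BJ)/def2-SVP to B3LYP/def2-SVP//B3LYP-D3(BJ)/def2-SVP the barrier, counted from the reactant at its lowest located minimum, rises by 3.5 kcal/mol; both barriers are in electronic energy in the gas phase. I take the next level: from B3LYP-D3(BJ)/def2-SVP to B3LYP-D3(BJ)/def2-TZVP//B3LYP-D3(BJ)/def2-SVP the barrier, counted from the reactant at its lowest located minimum, falls by 1.2 kcal/mol; both barriers are in electronic energy in the gas phase. Then I turn to the next functional: from B3LYP-D3(BJ)/def2-SVP to M06-2X/def2-TZVP//B3LYP-D3(BJ)/def2-SVP the barrier, counted from the reactant at its lowest located minimum, rises by 6.5 kcal/mol; both barriers are in electronic energy in the gas phase. One level remains: from B3LYP-D3(BJ)/def2-SVP to ωB97M-V/def2-TZVP//B3LYP-D3(BJ)/def2-SVP the barrier, counted from the reactant at its lowest located minimum, rises by 5.2 kcal/mol; both barriers are in electronic energy in the gas phase.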